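`Clc1ccc([CH:5]=[N+:9]=[N-:7])cc1.FC(F)[C:1]#[CH:2]>>FC(F)[C:1]1=[CH:2][C@@H:5](c2ccc(Cl)cc2)[N:9]=[N:7]1`

`[CH2:5]=[N+:9]=[N-:7].FC(F)[C:1]#[CH:2]>>FC(F)[C:1]1=[CH:2][CH2:5][N:9]=[N:7]1`

The pair shown is made of two reactions of a single class: from left to right as drawn, a 1,3-dipolar cycloaddition of a diazo compound to an alkyne each time.

The single change between the two structures is the group on C5: the 4-chlorophenyl member has a 4-chlorophenyl ring there, and the hydrogen member has a hydrogen in its place. On the left-hand side of each reaction stand two separate molecules. One is the diazo compound, an open chain of C5, N9 and N7 with a positive formal charge on N9 and a negative one on N7. The other, identical in both members, is an alkyne with the triple bond C1-C2, a difluoromethyl group on C1 and a hydrogen on C2. On the right-hand side stands one molecule, a five-membered ring of C1, C2, C5, N9 and N7 that carries no formal charge. Two bonds form, C5-C2 and N7-C1. C5-N9 drops to a single bond, and C1-C2, a triple bond on the left-hand side, is a double bond in the ring. The changed group stands directly on an atom whose bonds change, on both sides: on the left-hand side C5 is the carbon end of the diazo chain, on the right-hand side the ring carbon between C2 and N9. The chlorine of the 4-chlorophenyl member stands further off, para to the ring carbon bonded to C5.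

Both reaction energies are defined alike: the difference between the separate, relaxed molecules of the two sides, with the left-hand side subtracted; the four reaction energies are computed at B3LYP-D3(BJ)/def2-SVP for the gas phase; lower means more negative or less positive, and a lower member is named only where the two differ by more than 1.0 kcal/mol; the four numbers rest on the structures optimised at B3LYP-D3(BJ)/def2-SVP, on which the harmonic frequencies are computed at the same level; in the free energies the temperature is 298.15 K and each molecule is an ideal gas at 1 atm; where two molecules become one, the free motion of two is traded for vibration in one, and the entropy so lost puts the reaction energy in free energy above the electronic one.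

The reaction energies in electronic energy are -52.2 kcal/mol (the 4-chlorophenyl member) and -58.6 kcal/mol (the hydrogen member): the hydrogen member is lower in reaction energy by 6.4 kcal/mol.

The 4-chlorophenyl member's reaction energy in free energy amounts to -35.4 kcal/mol, the hydrogen member's to -41.4 kcal/mol; the difference comes to 6.0 kcal/mol, and the lower value belongs to the hydrogen member.

The hydrogen member's reaction energy less the 4-chlorophenyl member's equals the energy of an exchange on paper, in which the hydrogen member's reaction runs forwards and the 4-chlorophenyl member's backwards.

The 4-chlorophenyl member's reaction energy shifts by +16.8 kcal/mol between electronic energy and free energy; the hydrogen member's shifts by +17.2 kcal/mol; that takes the difference from -6.4 kcal/mol to -6.0 kcal/mol: a change of 0.4 kcal/mol.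

For 329 pairs from 315 reactions of the class, one reaction energy shifts by 17.5 kcal/mol and a pair's difference by 0.5 kcal/mol (median sizes); in eight pairs out of ten the difference changes by 1.3 kcal/mol at most; ranking is possible in electronic energy for 261 pairs: in free energy the ranking comes out the same in 231, opposite in none, too close to call in 30; this pair was itself counted.

Looking ahead to the next pair of this class, take the difference in free energy to be its value in electronic energy: within 1.3 kcal/mol of that value eight times out of ten; in 231 of the 261 ranked pairs the lower member stays the same; single reaction energies are shifted at least twice as much, 17.5 kcal/mol against 0.5 kcal/mol in the median; the 1.3 kcal/mol reflects how the differences scatter, not how accurate the harmonic treatment is.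

This pair: a change of 0.4 kcal/mol in the difference, within the 1.3 kcal/mol that covers eight pairs in ten; the hydrogen member stays the lower member, in electronic energy and in free energy.

How often such an estimate holds was counted on some computed cases of the class; for further cases it may hold less often.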